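`C[C:1](=O)[C:4](O)(O)[CH:5]=[O:9]`

The bond C1-O9 has to be made and the bond C4-C1 has to be broken in `C[C:1](=O)[C:4](O)(O)[CH:5]=[O:9]>>C[C:1](=O)[O:9][CH:5]=[C:4](O)O`. Steps of two public data sets, computed anew, with the same pattern of forming, breaking and order-changing bonds between the same elements make up its class. The reactant is an open chain of four carbons with no ring in it: a methyl group, then the carbonyl carbon C1, then C4, then the aldehyde carbon C5. C1 carries the methyl group and a doubly bonded oxygen, and its remaining bond goes to C4. C4 is a saturated carbon that bears no hydrogen: besides C1 and C5, it carries two hydroxyl groups. C5 bears one hydrogen and is doubly bonded to O9, the oxygen at the end of the chain. C4 therefore stands between two carbonyl groups. Along the chain, the reacting atoms run in the sequence C1, C4, C5, O9, and O9 lies three bonds away from C1.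

The acetyl group is the unit that changes partner, from a carbon to an oxygen. C4-C1 breaks and C1-O9 forms; in the same step, C4-C5 rises to a double bond and C5-O9 drops to a single bond. At the saddle point, C1, C4, C5 and O9 form a ring of four atoms. No hydrogen changes its place, and neither hydroxyl group takes part in a bond change. The product is an open-chain ester of acetic acid in which O9 now links the acyl carbon to a carbon-carbon double bond, with one hydrogen on C5 and both hydroxyl groups on C4.

Gas phase, electronic energies, barriers from the minimum at the reactant end of the path; the geometries come from B3LYP-D3(BJ)/def2-SVP. This step's barrier is 51.1 kcal/mol at B3LYP/def2-SVP and 51.4 kcal/mol at B3LYP-D3(BJ)/def2-SVP: it moves by +0.3 kcal/mol. Eight of ten of the 241 steps of its class computed alike show a move between -0.4 kcal/mol and +0.7 kcal/mol, with a median of +0.3 kcal/mol: this step lies inside that span. A small median move, +0.3 kcal/mol: what counts on a next step of this class computed alike is the allowance, 0.7 kcal/mol around the barrier at B3LYP/def2-SVP with the median added: it held in eight of ten or more of these steps. For this step the sum is 51.4 kcal/mol and the barrier at B3LYP-D3(BJ)/def2-SVP 51.4 kcal/mol: 0.0 kcal/mol apart, within the allowance; with nothing added the two barriers lie 0.3 kcal/mol apart; this step is itself among the 241 steps counted.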